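`C[Si](C)(C)O[C:7]1=[CH:5][C@@H:3](C)[S:1](=O)(=O)[CH2:9]1`

Let us look at the ring on the board before anything else. It is a five-membered ring holding one sulfur, and that sulfur carries two oxygens. S1 is bonded to C3 and to C9. C3 bears a methyl group and a hydrogen; C9 is a plain methylene. Next door, C5 and C7 share the ring double bond, and C7 bears a trimethylsilyloxy group. So the two carbons on S1 are different carbons. Here is the step: `C[Si](C)(C)O[C:7]1=[CH:5][C@@H:3](C)[S:1](=O)(=O)[CH2:9]1>>C[Si](C)(C)O[C:7](/[CH:5]=[CH:3]/C)=[CH2:9].O=[S:1]=O`.

The step drawn here, read from left to right, is a cheletropic loss of sulfur dioxide from a 3-sulfolene to a diene.

Reading the two sides, C3-S1 breaks and C9-S1 breaks, and S1 leaves with its two oxygens. C5-C7 drops to a single bond. C3-C5 rises to a double bond, and C7-C9 rises to a double bond too. That leaves us with questions. How far has each carbon-sulfur bond stretched at the saddle point? Which of the two has come further? Is there a stop along the way? What happens to the charge on the atoms involved? And how high is the climb?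

Throughout, by bond order is meant the Wiberg bond order in the IAO basis, by charge the IAO charge, at B3LYP-D3(BJ)/def2-SVP. The reactant has a C3-S1 distance of 1.86 Å at the reactant end of the path and a C9-S1 distance of 1.83 Å. The saddle point carries a single imaginary frequency of 221i cm-1. Its two bonds to S1 show lengths of 2.43 Å for C3-S1 and 2.05 Å for C9-S1 at the transition state. In bond order we read C3-S1 with a bond order of 0.30 and C9-S1 with a bond order of 0.53. C3-S1 has covered 60% of the way to its product bond order, and C9-S1 has covered 34% of the way to its product bond order. C3-S1 is further along than C9-S1 at the transition state.

And the carbon chain between those two bonds? There the saddle point has C3-C5 with a bond order of 1.37 at the transition state, C5-C7 with a bond order of 1.45 and C7-C9 with a bond order of 1.18.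

Now the whole structure. On average the two breaking bonds stand at 47% of their change in bond order, and this is a central transition state. The path has a single stage.

On to the charges. Sulfur comes first: we compare 1.90 e on S1 at the reactant end of the path with 1.52 e on S1 at the transition state. At the substituted carbon we compare -0.27 e on C3 at the reactant end of the path with -0.12 e on C3 at the transition state. At the methylene we compare -0.46 e on C9 at the reactant end of the path with -0.41 e on C9 at the transition state.

That brings us to the energy. Unless the sentence names something else, read every energy as electronic energy at ωB97M-V/def2-TZVP on geometries from B3LYP-D3(BJ)/def2-SVP in the gas phase and every barrier as measured from the reactant at its lowest located minimum. The calculation gives a barrier of 29.4 kcal/mol above the reactant at its lowest located minimum, in electronic energy at ωB97M-V/def2-TZVP//B3LYP-D3(BJ)/def2-SVP in the gas phase. The end of the step comes out, in the calculation, as a 16.6 kcal/mol reaction energy between the separate, relaxed molecules of the two sides, in electronic energy at ωB97M-V/def2-TZVP//B3LYP-D3(BJ)/def2-SVP in the gas phase.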